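Two bonds are made or broken in the step `C[C:7](=[CH2:3])[O:9][CH2:6]/[CH:8]=[CH:1]/C(F)(F)F>>C[C:7]([CH2:3][C@@H:1](C(F)(F)F)[CH:8]=[CH2:6])=[O:9]`: C3-C1 forms and O9-C6 breaks. The reactant `[CH2:3]=[C:7](C)[O:9][CH2:6]/[CH:8]=[CH:1]/C(F)(F)F` is an open chain. C3 is a methylene end, double-bonded to C7; C7 also carries a methyl group and the ether oxygen O9. O9 is bonded on its other side to the methylene carbon C6, C6 is bonded to C8, and C8 is double-bonded to C1, which carries the trifluoromethyl group. Read along the backbone, the six atoms run C3, C7, O9, C6, C8, C1, so the two atoms that join, C3 and C1, are the two ends of this run, and the bond that breaks, O9-C6, is the middle one of its five bonds. Neither end atom is bonded to the other in the reactant. Making one bond and breaking another leaves four bonds of the run to be rewritten. On the oxygen side, C7-O9 rises to a double bond and C3-C7 drops to a single bond, so C7 becomes the carbon of a ketone carbonyl group and C3 a methylene group linking it to C1. On the other side, C6-C8 rises to a double bond and C8-C1 drops to a single bond, so C6 and C8 make up a terminal vinyl group on C1. C1 then bears four different groups: a hydrogen, the trifluoromethyl group, the vinyl group and the chain to the ketone, so the product `[CH2:6]=[CH:8][C@@H:1]([CH2:3][C:7](C)=[O:9])C(F)(F)F` has a stereocentre at C1. The methyl group stays on C7, the trifluoromethyl group stays on C1, and no hydrogen changes its carbon, so the product is an isomer of the reactant.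

No structure was relaxed in a solvent: each number there rests on single points at the gas-phase geometries and is set against the gas phase; energies are electronic, at B3LYP-D3(BJ)/def2-SVP, the barrier counted from the minimum at the reactant end of the path; 0.5 kcal/mol or less counts as about the same. This rearrangement has a barrier of 29.1 kcal/mol in the gas phase. At the saddle point the six reacting atoms form a ring with a boat shape. With the conductor-like model, acetonitrile lowers the barrier by 0.7 kcal/mol; toluene lowers it by 0.3 kcal/mol: the second counts as about the same as in the gas phase. With SMD, acetonitrile lowers the barrier by 0.5 kcal/mol; toluene lowers it by 0.3 kcal/mol: both count as about the same as in the gas phase. For each solvent the two continuum models, the conductor-like one and SMD, give barriers within 0.5 kcal/mol of each other. The charges are IAO charges. The labelled atoms are the six backbone atoms C3, C7, O9, C6, C8 and C1 of the drawn reactant, and the bonds that change at them are C3-C1, O9-C6, C7-O9, C6-C8, C3-C7 and C8-C1. At the transition state the labelled atoms bear 0.15 e more charge, signs aside, than at the reactant end of the path. Of every 100 steps computed alike whose labelled atoms bear over 0.10 e more charge, signs aside, at the transition state, acetonitrile in the conductor-like model lowers the barrier in 64, leaves it about the same in 20 and raises it in 16: this step is one of the 64 with the lower barrier; in SMD acetonitrile leaves this step's barrier about the same.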